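We begin with what the forecaster could see and what it could not: it had the drawn structures and the bonds that change, and it had no computed number of any kind. Let us put the same drawing on the board: `CC[C:9]#[N+:7][CH2-:2].C/[CH:6]=[CH:3]\[N+](=O)[O-]>>CC[C:9]1=[N:7][CH2:2][C@H:6](C)[C@@H:3]1[N+](=O)[O-]`. As drawn, from left to right, this step is a 1,3-dipolar cycloaddition of a nitrile ylide to an alkene. Partner A is `[CH2-:2][N+:7]#[C:9]CC`, which bears C2, N7 and C9, and partner B is `C/[CH:6]=[CH:3]\[N+](=O)[O-]`, which bears C3 and C6.

Reading the drawing, C2 is the methylene end of partner A and stands on N7, and N7 is joined to C9, which carries the ethyl group. Partner B has C3 with the nitro group and C6 with the methyl group. C9-C3 and C2-C6 are the two bonds that form. The product has a five-membered ring that holds one nitrogen.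

The forecaster reasoned that the negative charge of partner A would sit mainly on C2. It thought that C9 would be the poorer nucleophile, which is probably mistaken, as the nitrile carbon is usually the more nucleophilic end of a simple nitrile ylide. It reasoned that the nitro group would pull electron density from C6, and that C6 would be the natural electrophilic site. The forecaster expected an attack of C2 on C6 much like a nucleophilic addition, with C2-C6 leading. C9-C3 should then only begin to close and should still be long at the transition state. The forecaster argued that partners it took to be so well matched in polarity should react easily from the complex. The forecaster judged that the transition state should be early, with both forming bonds long.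

Now to the height of the climb, with one convention on the board: unless something else is named, barriers are counted from the complex of the two partners and given in electronic energy, in the gas phase, at ωB97M-V/def2-TZVP//B3LYP-D3(BJ)/def2-SVP. For this step the calculation gives a barrier that comes to 4.7 kcal/mol above the complex of the two partners, in electronic energy at ωB97M-V/def2-TZVP//B3LYP-D3(BJ)/def2-SVP in the gas phase. The blind forecast of 8.0 kcal/mol for the barrier in electronic energy above the complex of the two partners at ωB97M-V/def2-TZVP//B3LYP-D3(BJ)/def2-SVP in the gas phase came out 3.3 kcal/mol too high.

Next we look at the saddle point itself, which carries a single imaginary frequency of 225i cm-1. We sketch the contact at C3, where the optimised structure has C9-C3 at 2.53 Å at the transition state. The forecast of 2.85 Å for C9-C3 came out 0.32 Å too long. The other dashed line on our sketch is the contact at C6, with C2-C6 at 2.48 Å. The forecast of 2.20 Å for C2-C6 came out 0.28 Å too short. At the far side of the path we write down C9-C3 at 1.53 Å at the product end of the path and C2-C6 at 1.55 Å. From end to end, the step comes with a -74.3 kcal/mol reaction energy between the minima at the two ends of the path, in electronic energy at ωB97M-V/def2-TZVP//B3LYP-D3(BJ)/def2-SVP in the gas phase. Along the path the bonds change in one stage.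

Let us turn to the separate partners and their frontier orbitals. The gap from the HOMO of partner A to the LUMO of partner B at B3LYP-D3(BJ)/def2-SVP, 2.8 eV, is smaller than the gap from the HOMO of partner B to the LUMO of partner A at B3LYP-D3(BJ)/def2-SVP, 7.9 eV. What does the shape of the saddle point cost each of them? Partner A asks for 11.0 kcal/mol of electronic energy to distort partner A into its transition-state shape at B3LYP-D3(BJ)/def2-SVP in the gas phase. Partner B asks for 3.4 kcal/mol of electronic energy to distort partner B into its transition-state shape at B3LYP-D3(BJ)/def2-SVP in the gas phase. Once the two distorted shapes meet, the computed figure is an electronic interaction energy of -19.1 kcal/mol between the two distorted partners at the transition state at B3LYP-D3(BJ)/def2-SVP in the gas phase.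

How far have the forming bonds come at the saddle point? One convention is needed for that: by bond order is meant the Wiberg bond order in the IAO basis, by charge the IAO charge, at B3LYP-D3(BJ)/def2-SVP. On the board we now write a C9-C3 bond order of 0.14 at the transition state and a C2-C6 bond order of 0.25. Among the bonds already in the partners, the same structure has a C3-C6 bond order of 1.60 and a C2-N7 bond order of 1.38. Measured along each forming bond, C9-C3 stands at 13% of its change in bond order, and C2-C6 stands at 24% of its change in bond order. The two forming bonds have made 18% of their change in bond order on average. The blind forecast that the transition state would be early holds: the saddle point is early.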